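Among the bonds to be made and broken in `C[C@:3]1(F)[CH:5]=[CH:4][O:9]1>>C/[C:3](F)=[CH:5]/[CH:4]=[O:9]`, O9-C3 is the one that breaks, and no two atoms that stand apart on the left become joined on the right. The step drawn here, read from left to right, is a four-electron ring opening of a 2H-oxete.

The reactant, `C[C@:3]1(F)[CH:5]=[CH:4][O:9]1`, is a four-membered ring of C3, C5, C4 and O9 with one double bond in it, C4-C5. O9 stands between C3 and C4 and carries nothing beyond its two ring bonds. C4 and C5 each bear one hydrogen. C3 is the saturated ring carbon: besides O9 and C5 it bears a methyl group and a fluorine atom. With four different substituents, C3 is a stereocentre, and the reactant is drawn as a single enantiomer. Reactant and product are isomers, and every hydrogen stays on the carbon that holds it in the ring. Four bonds change in the drawn structures. O9-C3 breaks, and the ring is lost. O9-C4 rises to a double bond. C5-C3 rises to a double bond. C4-C5 drops to a single bond. The product, `C/[C:3](F)=[CH:5]/[CH:4]=[O:9]`, is an open-chain unsaturated aldehyde: C4 now bears O9 as its carbonyl oxygen, and C3, now trigonal, keeps the methyl group and the fluorine atom at one end of the new C5-C3 double bond. As drawn, the methyl group and C4 stand on opposite sides of that double bond.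

Counted from the reactant at its lowest located minimum: electronic energies, gas phase, geometries from B3LYP-D3(BJ)/def2-SVP throughout. This step's barrier reads 25.4 kcal/mol at B3LYP-D3(BJ)/def2-SVP and 23.7 kcal/mol at B3LYP-D3(BJ)/def2-TZVP, a move by -1.7 kcal/mol. Over 206 steps of the class, computed alike, that change has a median of -1.8 kcal/mol; its middle eight tenths run from -2.4 kcal/mol to -1.3 kcal/mol: this step lies inside that span. In eight of ten or more of these steps the class's median, added to the barrier at B3LYP-D3(BJ)/def2-SVP, gave the barrier at B3LYP-D3(BJ)/def2-TZVP to within 0.6 kcal/mol: on a next step of the class computed alike allow for that much. This step's own sum, 23.6 kcal/mol, misses its barrier at B3LYP-D3(BJ)/def2-TZVP by 0.1 kcal/mol: within the allowance.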